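`C/[C:4](O)=[C:2](N)/[CH:1]=[CH:9]/N`

Let us put the bonds on the board, one at a time. C4-C9 forms. C4-C2 drops to a single bond, C2-C1 rises to a double bond, and C1-C9 drops to a single bond. That is the whole list of changes. We start from the open chain `C/[C:4](O)=[C:2](N)/[CH:1]=[CH:9]/N` and end at `C[C:4]1(O)[CH:9](N)[CH:1]=[C:2]1N`.

Now we read the substituents off the drawing. C4 carries a methyl group and a hydroxyl group. C2 carries an amino group, C1 carries a hydrogen, and C9 carries a hydrogen and the second amino group. C4 and C9 are the two ends of the chain of reacting carbons, so joining them closes a ring. The drawn product is a ring of four carbons. At the saddle point the reacting atoms form a ring of four atoms as well, namely C4, C2, C1 and C9.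

The saddle point and the minima on both sides of it are optimised at B3LYP-D3(BJ)/def2-SVP, and every other level we write down is a single point on those geometries. Before any energy goes on the board we fix our convention: barriers are counted from the minimum at the reactant end of the path; unless something else is named they are given in electronic energy, in the gas phase, at B3LYP-D3(BJ)/def2-SVP.

What do we want to know? How high is the barrier of this ring closure? How much of that number belongs to the dispersion term? What happens to the barrier when we keep the structures and change the level?

We take the shifts in turn and begin with the dispersion term: at B3LYP-D3(BJ)/def2-SVP, in electronic energy, the D3(BJ) dispersion term moves the barrier, counted from the minimum at the reactant end of the path, by 0.9 kcal/mol, which counts as about the same. Then we turn to the remaining level, and the calculation finds that going from B3LYP-D3(BJ)/def2-SVP to ωB97M-V/def2-TZVP//B3LYP-D3(BJ)/def2-SVP, in electronic energy in the gas phase, moves the barrier, counted from the minimum at the reactant end of the path, by 0.6 kcal/mol, which counts as about the same.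

With the shifts on the board, we can write the barriers themselves next to them: with the saddle point and the minima on both sides kept as optimised at B3LYP-D3(BJ)/def2-SVP, the barrier in electronic energy above the minimum at the reactant end of the path in the gas phase comes to 37.9 kcal/mol at B3LYP-D3(BJ)/def2-SVP, 38.8 kcal/mol at B3LYP/def2-SVP and 38.5 kcal/mol at ωB97M-V/def2-TZVP.

That leaves the other end of the path. Where does the four-carbon ring lie relative to the open chain? At the geometry's own level we find a reaction energy of 10.2 kcal/mol in electronic energy between the minima at the two ends of the path at B3LYP-D3(BJ)/def2-SVP in the gas phase. Leaving the dispersion term out, we get a reaction energy of 11.1 kcal/mol in electronic energy between the minima at the two ends of the path at B3LYP/def2-SVP//B3LYP-D3(BJ)/def2-SVP in the gas phase. The last entry in the row is a reaction energy of 5.4 kcal/mol in electronic energy between the minima at the two ends of the path at ωB97M-V/def2-TZVP//B3LYP-D3(BJ)/def2-SVP in the gas phase.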